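Which groups sit on the reacting atoms of `C[c:1]1[n:2][n:4](-c2cccc(Br)c2)[c:6](=O)[o:7]1`? C1 carries a methyl group. N4 carries a bromophenyl group, with the bromine meta to the aryl carbon attached to N4. C6 carries an exocyclic carbonyl oxygen. N2 and O7 carry no substituent: each of them has two ring neighbours and nothing more.

How are these atoms linked? The reactant holds a five-membered ring. Read round by its labels, the ring runs C1, N2, N4, C6, O7 and closes back to C1. N2 stands between C1 and N4, and O7 stands between C1 and C6. The methyl-bearing carbon and the carbonyl carbon are thus bridged on one side by O7 and on the other by the two nitrogens. No atom of the drawn reactant bears a formal charge.

What is the step as drawn? It runs `C[c:1]1[n:2][n:4](-c2cccc(Br)c2)[c:6](=O)[o:7]1>>C[C:1]#[N+:2][N-:4]c1cccc(Br)c1.O=[C:6]=[O:7]`.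

As drawn, from left to right, this step is a loss of carbon dioxide from a 1,3,4-oxadiazol-2(3H)-one to a nitrile imine.

Which bonds break? Two bonds break, C1-O7 and N4-C6. These are the two ring bonds that tie C6 and O7 to the rest of the ring, so the ring opens at two places and falls into two molecules. No bond forms between atoms that were unbonded in the reactant.

Which atoms leave? C6 and O7 go off as a unit, and the exocyclic oxygen goes with them. C6-O7 rises to a double bond, and `O=[C:6]=[O:7]` has C6 as its central carbon, with O7 on one side and the former carbonyl oxygen on the other.

What remains? The other product, `C[C:1]#[N+:2][N-:4]c1cccc(Br)c1`, is an open chain of C1, N2 and N4. C1-N2 is drawn there as a triple bond. N2 bears a formal positive charge and N4 a formal negative charge. The methyl group stays on C1 and the bromophenyl group stays on N4, and neither of their bonds to the chain is among the bonds that change.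

A bond's progress is the share made of its change in Wiberg bond order from end to end of the path; the energies, electronic, in the gas phase, at B3LYP-D3(BJ)/def2-SVP, count from the minimum at the reactant end of the path. 53.7 kcal/mol up to the saddle point, +37.4 kcal/mol from end to end of the path. At the saddle point C1-O7 measures 2.28 Å (bond order 0.15) and N4-C6 measures 1.77 Å (bond order 0.52). The 44 steps of its class, computed alike, have a median of 70% for how far the two breaking bonds have come at the saddle point, and eight of ten lie between 68% and 70%; here it is 70% on the mean: this step lies at the upper edge of that span, within a point of its end. These steps split at their median reaction energy, +37.1 kcal/mol: the less uphill half has its saddle points at a median of 70%, the other half at 70%: within a point of each other: in this class the two halves do not part; this step is of the more uphill half. Three classes, computed alike and ordered by their median reaction energies, each with that median and, behind it, the median of how far the bonds have come at its saddle points: 298 steps of the kind a 1,3-dipolar cycloaddition of an azimine to an alkyne: -50.3 kcal/mol, 30%; 90 steps of the kind a [3,3]-sigmatropic rearrangement of an allylic imidate to an amide (the Overman type): -19.1 kcal/mol, 45%; this step's own class, 44 steps: +37.1 kcal/mol, 70%. In 98 of every 100 steps of this step's class the bond that stands in C1-O7's place is further along at the saddle point than the one in N4-C6's, in 0 the other way round; in 2 the two are level or no call can be made; in this step C1-O7 is the further along. Within 2 points of the median of this step's class: there lie eight of ten or more of its steps, and so much a next step of the class has to allow for.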